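Which bonds change in the step `CCC(=O)[N:3]=[S:4](CC)[CH2:9][CH3:5]>>CCC(=O)[NH:3][S:4]CC.[CH2:9]=[CH2:5]`, and what does the calculation say of this step and of its class?

H5-N3 has to form, while H5-C5 and C9-S4 have to break. The step drawn here, read from left to right, is a syn elimination of a sulfilimine over five centres, the nitrogen taking the beta hydrogen, giving an alkene and a sulfenamide.

On the left stands one molecule, `CCC(=O)[N:3]=[S:4](CC)[CH2:9][CH3:5]`. Its sulfur, S4, has three partners: N3 through a drawn double bond, and two ethyl groups through their methylene carbons. One of these ethyl groups is the reacting one: C9 is its methylene carbon, bonded to S4, and C5 is its methyl carbon, bearing H5 and two further hydrogens. N3 carries a propanoyl group and, as drawn, has no hydrogen. On the right stand two molecules. One is the sulfenamide `CC[S:4][NH:3]C(=O)CC`, in which N3 holds the former H5, the propanoyl group and S4, now through a drawn single bond, and S4 has one ethyl group as its other partner. The other is ethene, `[CH2:9]=[CH2:5]`, made of C9 and C5, each with two hydrogens. C5-C9 rises to a double bond. Every atom is drawn without a formal charge on both sides.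

Each reaction energy is taken between the separate, relaxed molecules of the two sides; the two levels differ in how the energy is computed, not in the structures: the geometries are those of B3LYP-D3(BJ)/def2-SVP; the comparison is of electronic energies in the gas phase. At B3LYP/def2-SVP this step's reaction energy is -6.3 kcal/mol; at B3LYP-D3(BJ)/def2-SVP it is -0.4 kcal/mol: a shift of +5.9 kcal/mol. For this class (95 counted steps), the median shift is +6.2 kcal/mol, with eight of ten between +5.5 kcal/mol and +9.0 kcal/mol; among those counted, this step lies inside that span. For a further step of this class, its reaction energy at B3LYP/def2-SVP plus 6.2 kcal/mol stands for the one at B3LYP-D3(BJ)/def2-SVP, allowing 2.8 kcal/mol, that span's farthest reach from its median; the margin is on the shift between the two levels alone, not on how accurate either level is. On this step: -6.3 kcal/mol plus 6.2 kcal/mol gives -0.1 kcal/mol; the calculation at B3LYP-D3(BJ)/def2-SVP has -0.4 kcal/mol, a gap of 0.3 kcal/mol, inside the margin; the rule aside, 5.9 kcal/mol separates the value at B3LYP/def2-SVP from the value at B3LYP-D3(BJ)/def2-SVP. This step's reaction energy is better taken from ωB97M-V/def2-TZVP, which on the same geometries gives +3.7 kcal/mol. In electronic energy the step is therefore uphill, not downhill.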